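`C[C:8](=O)[C@@:9]1(C)[CH:2]=[CH:1][C:7](c2ccco2)=[CH:4]1`

The reactant has a five-membered carbon ring. C9 is its one saturated corner and bears two groups: a methyl group and an acetyl group, attached through the carbonyl carbon C8. C2 and C4 are the ring neighbours of C9. C4 carries one hydrogen and is doubly bonded to C7, which bears the furyl group; C2 is doubly bonded to C1, and C1 is joined to C7.

The reaction as drawn is `C[C:8](=O)[C@@:9]1(C)[CH:2]=[CH:1][C:7](c2ccco2)=[CH:4]1>>C[C:8](=O)[C@H:4]1[C:9](C)=[CH:2][CH:1]=[C:7]1c1ccco1`. As drawn, from left to right, this step is a [1,5]-sigmatropic shift of an acyl group around a cyclopentadiene ring. On the right, C4 is the saturated corner, bearing the acetyl group and one hydrogen, while C9 keeps its methyl group and is now vinylic. C8-C4 forms and C8-C9 breaks. C9-C2 and C7-C1 rise to double bonds, and C4-C7 and C1-C2 drop to single bonds.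

From the structures, the carbonyl carbon C8 should carry a low-lying empty orbital that could accept electron density from the ring. The forecaster reasoned that C8 could then bridge C9 and C4 more comfortably than a plain alkyl group would. It expected a barrier below those of a methyl shift and a hydrogen shift. The forecaster thought the furyl group on C7 would trim that barrier through extended conjugation. The forecaster pictured C8 interacting with C9 and C4 through one delocalized orbital. It expected the breaking of C8-C9 and the making of C8-C4 to run together, with a central transition state and a path in one stage.

Energies are given in electronic energy at B3LYP-D3(BJ)/def2-SVP in the gas phase, unless something else is named, and a barrier is counted from the minimum at the reactant end of the path. Bond orders are Wiberg bond orders in the IAO basis. Along the path, the atoms to watch are C8, C9 and C4: 26% into the stretch of the path in which the bonds change, the electronic energy at B3LYP-D3(BJ)/def2-SVP in the gas phase stands at 8.1 kcal/mol above the minimum at the reactant end of the path; C8-C4 is 2.20 Å long (bond order 0.10), C8-C9 is 1.61 Å long (0.82).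

Where does the transition state lie? The transition state lies at 55% of the stretch of the path in which the bonds change. The blind forecast that the transition state would be central holds: judged by how far the bond changes have come at the transition state, 47% on average (under 40% early, over 60% late), the transition state is central; the per cent of the stretch says where it lies on the way, which is another measure.

How high is the barrier? The calculation finds a barrier of 20.8 kcal/mol in electronic energy above the minimum at the reactant end of the path at ωB97M-V/def2-TZVP//B3LYP-D3(BJ)/def2-SVP in the gas phase. The path itself carries a barrier of 17.7 kcal/mol in electronic energy above the minimum at the reactant end of the path at B3LYP-D3(BJ)/def2-SVP in the gas phase. The blind forecast of 22.0 kcal/mol for the barrier in electronic energy above the minimum at the reactant end of the path at B3LYP-D3(BJ)/def2-SVP in the gas phase lies 4.3 kcal/mol over the calculated value. Concerning the shape of the path, the blind forecast that the path would run in one stage holds: the path runs in one stage.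

Do C8-C9 and C8-C4 change together or one after the other? The forecast that the two bonds would change together along the path is left without a verdict here. C8-C9 reaches half of its change at 54% of the stretch of the path in which the bonds change; C8-C4 reaches half of its change at 58% of that stretch.

Attention returns to C8-C4 and C8-C9: 100% into the stretch of the path in which the bonds change, the electronic energy at B3LYP-D3(BJ)/def2-SVP in the gas phase stands at 0.2 kcal/mol below the minimum at the reactant end of the path; C8-C4 is 1.57 Å long (bond order 0.88), C8-C9 is 2.29 Å long (0.07). At 100% of that stretch the path is not yet at its end: the energy there lies 6.3 kcal/mol above the minimum at the product end of the path. The calculation gives a reaction energy in electronic energy between the minima at the two ends of the path at B3LYP-D3(BJ)/def2-SVP in the gas phase that comes to -6.5 kcal/mol.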